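`C[C@H](C[Si](C)(C)C)[c:8]1[n:2][s:5][c:7](=O)[o:3]1>>C[C@H](C[Si](C)(C)C)[C:8]#[N+:2][S-:5].O=[C:7]=[O:3]`

`COC(OC)[C@H](C)[c:8]1[n:2][s:5][c:7](=O)[o:3]1>>COC(OC)[C@H](C)[C:8]#[N+:2][S-:5].O=[C:7]=[O:3]`

Each of the two reactions drawn here, read from left to right, is a loss of carbon dioxide from a 1,3,4-oxathiazol-2-one to a nitrile sulfide.

The (trimethylsilyl)methyl member and the dimethoxymethyl member share one five-membered heterocycle, built from a sulfur, a nitrogen, an oxygen and two carbon atoms, with a carbonyl oxygen outside the ring. Around this ring, C8 is bonded to N2 and O3, N2 to S5, and C7, which carries the carbonyl oxygen, to S5 and O3. In both reactions two bonds break, C8-O3 and S5-C7, and no bond forms between atoms that were apart. C7 leaves with O3 and the carbonyl oxygen as carbon dioxide, in which C7-O3 rises to a double bond. The other product is a nitrile sulfide, a chain of C8, N2 and S5 with C8-N2 drawn as a triple bond, a formal positive charge on N2 and a formal negative charge on S5. C8 carries a side chain that starts at a stereocentre bearing a hydrogen and a methyl group. The one group that is changed stands on this stereocentre: (trimethylsilyl)methyl in one member, dimethoxymethyl in the other. Its point of attachment is the carbon next to C8, and the group holds neither of the bonds that break.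

Electronic energy and the level B3LYP-D3(BJ)/def2-SVP apply to every barrier here; gaps of 1.0 kcal/mol or less are left uncalled; for either member a barrier is the height above the reactant at its lowest located minimum; each structure is the one optimised in the gas phase, with the solvent model added by a single-point calculation. In the gas phase the calculation gives 32.2 kcal/mol for the (trimethylsilyl)methyl member and 31.0 kcal/mol for the dimethoxymethyl member: the dimethoxymethyl member has the lower barrier, by 1.2 kcal/mol. In a conductor-like polarizable continuum model of toluene one finds a barrier of 31.2 kcal/mol for the (trimethylsilyl)methyl member and of 30.5 kcal/mol for the dimethoxymethyl member, a gap of 0.7 kcal/mol: too close to call. From the gas phase to the conductor-like model of toluene the (trimethylsilyl)methyl member's barrier moves by -1.0 kcal/mol and the dimethoxymethyl member's by -0.5 kcal/mol; with its sign, as the dimethoxymethyl member's barrier less the (trimethylsilyl)methyl member's, the gap reads -1.2 kcal/mol and then -0.7 kcal/mol: a move of 0.5 kcal/mol. Taking the counted pairs of the class together, 189 pairs of 157 reactions, the sizes of the moves have these medians: 0.5 kcal/mol for a barrier, 0.3 kcal/mol for a gap; for eight of ten gaps the move is 0.6 kcal/mol or less; counted over the 73 pairs whose gap is called in the gas phase: the same order in the conductor-like model of toluene in 63, the other order in none, too close to call in 10; the count takes in this pair too. When a further pair of the class is taken up, the gap in the gas phase carries over to the conductor-like model of toluene as it is, within 0.6 kcal/mol in eight cases of ten; a single barrier moves further, though by less than twice as much: 0.5 kcal/mol in the median against 0.3 kcal/mol; how true the continuum model is lies outside these numbers. For this pair the gap's move is 0.5 kcal/mol: within the 0.6 kcal/mol that covers eight cases of ten; the pair's order, called in the gas phase, comes too close to call in the conductor-like model of toluene.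

How often such an estimate holds was counted on some computed cases of the class; for further cases it may hold less often.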